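What can be read off the drawing before any number is asked for? The reactant `C[C:2]1(O)O[CH:3]=[CH:7][C:4]1=O` is a ring of five atoms. C2 carries a methyl group, a hydroxyl group and the ring oxygen, and it is bonded to the carbonyl carbon C4. C4 is joined to C7, and C7 is drawn with a double bond to C3, which in turn sits on the ring oxygen. In the product `C[C:2]1(O)O[CH:3]1[CH:7]=[C:4]=O` the ring oxygen, C2 and C3 make a ring of three atoms, and C4 has become the central carbon of a ketene hanging on C7. To get there, C2-C3 forms and C2-C4 breaks. C3-C7 drops to a single bond, and C4-C7 rises to a double bond. The four carbons C2, C3, C7 and C4 are the reacting atoms, and they make up the ring of four atoms at the transition state.

What would one say from the structures alone? The forecaster reasoned that the small ring and the isolated ketene of the product should be worth much less than the conjugated ring of the reactant. It reasoned that the transition state should therefore look like the product, and that the barrier would have to exceed the reaction energy. The forecaster thought that C2-C4 was weak and that the oxygen lone pairs on C2 would help it to go. It expected this bond to stretch before C2 came close to C3, since the three-carbon unit should have to reorganise toward the ketene. The forecaster pictured a path of two stages, and it expected an open, charge-separated region with no true minimum between them.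

Two conventions have to be known before anything can be checked. For the energies, barriers are counted from the minimum at the reactant end of the path; unless something else is named they are given in electronic energy, in the gas phase, at B3LYP-D3(BJ)/def2-SVP. For the bonds, by bond order is meant the Wiberg bond order in the IAO basis.

Where do C2 and its two partners stand in the middle of the change? In the calculation, 51% into the stretch of the path in which the bonds change, the electronic energy at B3LYP-D3(BJ)/def2-SVP in the gas phase stands at 81.5 kcal/mol above the minimum at the reactant end of the path; C2-C3 is 1.92 Å long (bond order 0.32), C2-C4 is 2.15 Å long (0.38). The next thing to ask is how high the top of the path lies. The path's own answer is a barrier of 83.8 kcal/mol in electronic energy above the minimum at the reactant end of the path at B3LYP-D3(BJ)/def2-SVP in the gas phase. A second level on the same geometries yields a barrier of 84.3 kcal/mol in electronic energy above the minimum at the reactant end of the path at ωB97M-V/def2-TZVP//B3LYP-D3(BJ)/def2-SVP in the gas phase. On the height, then, the blind forecast of 54.0 kcal/mol for the barrier in electronic energy above the minimum at the reactant end of the path at B3LYP-D3(BJ)/def2-SVP in the gas phase was 29.8 kcal/mol too low.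

Where along the stretch does that top come? The computed path says that the transition state comes at 59% of the stretch of the path in which the bonds change. As to its character, the blind forecast that the transition state would be late does not hold: judged by how far the bond changes have come, the transition state is central.

What remains to look at is the product end, where the ring of three atoms is to be found closed and the ketene carbon set free. There, 96% into the stretch of the path in which the bonds change, the electronic energy at B3LYP-D3(BJ)/def2-SVP in the gas phase stands at 58.5 kcal/mol above the minimum at the reactant end of the path; C2-C3 is 1.56 Å long (bond order 0.88), C2-C4 is 2.44 Å long (0.04).

Does the path pause anywhere between these points? The blind forecast that the path would run in two stages does not hold: the path has a single stage.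

And which of the two bonds at C2 moves ahead of the other? The two halfway marks are what the calculation offers: C2-C4 is half changed at 47% of the stretch of the path in which the bonds change, and C2-C3 is half changed at 59% of that stretch. Concerning the sequence, the blind forecast that C2-C4 would change before C2-C3 along the path has the numbers leaning in its favour: they put C2-C4 ahead, though not by enough on every measure for a firm call.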